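A: Begin with what the forecaster could see: the two structures, the four bonds that change, and the kind of calculation that was asked for. It saw no energy, no length and no bond order.

B: Then read me the structures as drawn.

A: The reactant is `C[C:7](N)([C:1](=O)O)[CH2:8][O:2]N`. C7 is a quaternary carbon that bears a methyl group, an amino group, the carboxyl carbon C1 and the methylene carbon C8. C8 in turn bears O2, the oxygen of the aminooxy group. The product is `C[C:7](N)([O:2]N)[CH2:8][C:1](=O)O`. The carboxyl group and the aminooxy group have swapped places across the link between C7 and C8.

B: In terms of bonds?

A: C7-C1 breaks and C8-O2 breaks. C8-C1 forms and C7-O2 forms. The reacting atoms C7, C8, C1 and O2 make a ring of four atoms at the transition state.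

B: How did the forecaster reason toward a barrier?

A: The forecaster reasoned that two sigma bonds would have to be weakened at once while both migrating groups bridge awkwardly. It expected the amino and methyl groups on C7 to ease the electron deficiency that would develop there as C1 departs. The forecaster judged the carboxyl group a poor migrating group, and it thought that this would push the cost back up.

B: And the look of the saddle point?

A: The forecaster pictured O2 as a bridging atom that would stretch toward both carbons by like amounts. It expected a step with hardly any driving force, so the transition state should sit in the middle of the path.

B: Now the geometry. Where does O2 stand with respect to the carbon it leaves?

A: The optimised reactant has C8-O2 at 1.41 Å at the reactant end of the path, and the saddle point has C8-O2 at 1.88 Å at the transition state. The forecast of 1.95 Å for C8-O2 is 0.07 Å longer than the calculated value and counts as a hit.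

B: And toward the carbon that receives it?

A: There the saddle point shows C7-O2 at 2.34 Å, against C7-O2 at 1.45 Å at the product end of the path. On this distance, the blind forecast of 1.95 Å for C7-O2 at the transition state is 0.39 Å shorter than the calculated value.

B: What of the two bonds of the carboxyl carbon?

A: The same structure holds C8-C1 at 2.10 Å and C7-C1 at 2.37 Å.

B: Lengths are one measure. How far has each bond come in bond order?

A: A word on definitions: charges are IAO charges and bond orders are Wiberg bond orders in the IAO basis, at B3LYP-D3(BJ)/def2-SVP. For the breaking pair, C7-C1 stands at 86% of its change in bond order at the transition state, and C8-O2 stands at 61% of its change in bond order. For the forming pair, C8-C1 stands at 36% of its change in bond order, and C7-O2 stands at 9% of its change in bond order.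

B: And over all four?

A: In the calculation, the four forming and breaking bonds have made 48% of their change in bond order on average. The blind forecast that the transition state would be central holds: the saddle point is central.

B: Does the path pause anywhere?

A: The path runs in one stage.

B: Then the energies. What convention applies?

A: Throughout, the level is ωB97M-V/def2-TZVP//B3LYP-D3(BJ)/def2-SVP in the gas phase and the energies are given in electronic energy, unless something else is named; a barrier is counted from the minimum at the reactant end of the path. Between the two ends the calculation finds a reaction energy of -12.1 kcal/mol in electronic energy between the minima at the two ends of the path at ωB97M-V/def2-TZVP//B3LYP-D3(BJ)/def2-SVP in the gas phase. At this level the step is more downhill than the forecaster's guess of hardly any driving force.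

B: How high is the climb?

A: The computed profile has a barrier in electronic energy above the minimum at the reactant end of the path at ωB97M-V/def2-TZVP//B3LYP-D3(BJ)/def2-SVP in the gas phase that comes to 80.5 kcal/mol. As to this height, the blind forecast of 55.0 kcal/mol for the barrier in electronic energy above the minimum at the reactant end of the path at ωB97M-V/def2-TZVP//B3LYP-D3(BJ)/def2-SVP in the gas phase lies 25.5 kcal/mol under the calculated value.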